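The first partner, `C1[N:7]=[N:3]1`, is a three-membered ring in which one methylene carbon bridges two doubly bonded nitrogen atoms, N7 and N3. The second partner, `N[C:4](=[O:6])O`, has a carbonyl carbon C4 that carries an amino group and a hydroxy group and is doubly bonded to O6. In the product `N[C:4]1(O)[O:6][N:7]2C[N:3]21` these four atoms make up a new four-membered ring, which shares the N7-N3 edge with the three-membered ring that is kept. Two new bonds are needed for this: N3-C4 forms and N7-O6 forms. As drawn, C4-O6 drops to a single bond, and N7-N3 drops to a single bond as well. The reacting atoms form a ring of four atoms at the transition state.

The forecaster reasoned that a four-centre addition of two double bonds would be electronically unfavourable and would therefore avoid a synchronous course. It reasoned that N3 should act as a nucleophile toward C4 through its lone pair. The forecaster thought that the amino and hydroxy groups would make C4 a poor electrophile, so that this attack should be costly. Negative charge was then expected to collect on O6 and positive charge on the ring nitrogens, and N7-O6 was expected to close afterwards in a second phase over a single saddle point. The forecaster judged that the fused bicyclic product with its nitrogen-oxygen single bond would be poor in driving force, so that the transition state should lie toward the product side. From these arguments it expected a high barrier.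

Two conventions are fixed for the walk along the path: barriers are counted from the complex of the two partners; unless something else is named they are given in electronic energy, in the gas phase, at B3LYP-D3(BJ)/def2-SVP. Further, the charges are IAO charges and the bond orders are of Wiberg's kind, in the IAO basis.

The place to look on the reactant side is the pair of gaps across which the four-membered ring has to close. The calculation gives the following position of the atoms: 28% into the stretch of the path in which the bonds change, the electronic energy at B3LYP-D3(BJ)/def2-SVP in the gas phase stands at 58.2 kcal/mol above the complex of the two partners; N3-C4 is 2.06 Å long (bond order 0.09), N7-O6 is 1.93 Å long (0.17). What to look at next is the top of the profile and its place on the path. According to the calculation, the transition state lies at 60% of the stretch of the path in which the bonds change. On that position, the blind forecast that the transition state would be late does not hold: judged by how far the bond changes have come, the transition state is central.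

The height of the saddle point is the next question. The calculation gives a barrier of 81.6 kcal/mol in electronic energy above the complex of the two partners at B3LYP-D3(BJ)/def2-SVP in the gas phase. A single-point energy on the same geometry gives a barrier of 82.1 kcal/mol in electronic energy above the complex of the two partners at ωB97M-V/def2-TZVP//B3LYP-D3(BJ)/def2-SVP in the gas phase. On the height, the blind forecast of 40.0 kcal/mol for the barrier in electronic energy above the complex of the two partners at B3LYP-D3(BJ)/def2-SVP in the gas phase came out 41.6 kcal/mol too low.

How do the two new bonds share the stretch between them? For one of them the calculation finds that N3-C4 reaches half of its change at 58% of the stretch of the path in which the bonds change. For its partner, N7-O6 reaches half of its change at 52% of that stretch. On the sequence, the blind forecast that N3-C4 would change before N7-O6 along the path has the numbers leaning against it: they put N7-O6 ahead, though not by enough on every measure for a firm call. On the course of the path as a whole, the forecast that the path would run in two stages does not hold: along the path the bonds change in one stage.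

What remains is the product end, where the same two distances and the energy of the closing bicycle are to be inspected: 97% into the stretch of the path in which the bonds change, the electronic energy at B3LYP-D3(BJ)/def2-SVP in the gas phase stands at 68.7 kcal/mol above the complex of the two partners; N3-C4 is 1.60 Å long (bond order 0.80), N7-O6 is 1.56 Å long (0.91).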